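When people quote "the barrier" of this step, which of the several numbers do they mean?

Let us begin with the structures, because every one of those numbers belongs to the same saddle point. The step as drawn is `[CH:3]#[N+:5][O-:7].CC[C:1](C(C)(C)C)=[S:2]>>CC[C@:1]1(C(C)(C)C)[O:7][N:5]=[CH:3][S:2]1`. In the small partner, C3 carries a single hydrogen and a triple bond to N5; N5 has a positive formal charge and O7 a negative one. In the other partner, C1 bears an ethyl group and a tert-butyl group, and it has a double bond to S2. Two bonds form, C3-S2 and O7-C1, while S2-C1 drops to a single bond and C3-N5 drops to a double bond. The product holds a ring of five atoms: C1, O7, N5, C3 and S2.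

As drawn, from left to right, this step is a 1,3-dipolar cycloaddition of a nitrile oxide to a thiocarbonyl group.

So there are two things to ask. How high is the barrier of this step? And where does that number go as each term joins the bare electronic energy?

For a common footing, the level is ωB97M-V/def2-TZVP//B3LYP-D3(BJ)/def2-SVP in the gas phase and the energies are given in electronic energy, unless something else is named; a barrier is counted from the separated molecules. The calculation gives a barrier in electronic energy above the separated molecules at ωB97M-V/def2-TZVP//B3LYP-D3(BJ)/def2-SVP in the gas phase that comes to 4.8 kcal/mol.

Zero-point energy is the first term to bring in: going from electronic energy to electronic energy with zero-point energy at B3LYP-D3(BJ)/def2-SVP in the gas phase raises the barrier, counted from the separated molecules, by 1.2 kcal/mol. The step then has a barrier in electronic energy with zero-point energy above the separated molecules at ωB97M-V/def2-TZVP//B3LYP-D3(BJ)/def2-SVP in the gas phase that comes to 6.0 kcal/mol.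

Enthalpy is the next kind, and going from electronic energy to enthalpy at B3LYP-D3(BJ)/def2-SVP in the gas phase moves the barrier, counted from the separated molecules, by 0.4 kcal/mol, which counts as about the same. Its value for this saddle point is a barrier in enthalpy above the separated molecules at ωB97M-V/def2-TZVP//B3LYP-D3(BJ)/def2-SVP in the gas phase that comes to 5.2 kcal/mol.

Now take the free energy, where going from electronic energy to free energy (harmonic, 1 atm) at B3LYP-D3(BJ)/def2-SVP in the gas phase raises the barrier, counted from the separated molecules, by 12.6 kcal/mol. The step has a barrier in free energy (harmonic, 1 atm) above the separated molecules at ωB97M-V/def2-TZVP//B3LYP-D3(BJ)/def2-SVP in the gas phase that comes to 17.4 kcal/mol.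

The low modes are the next choice, and going from electronic energy to free energy (low modes after Grimme, 1 atm) at B3LYP-D3(BJ)/def2-SVP in the gas phase raises the barrier, counted from the separated molecules, by 12.8 kcal/mol. With that treatment the step has a barrier in free energy (low modes after Grimme, 1 atm) above the separated molecules at ωB97M-V/def2-TZVP//B3LYP-D3(BJ)/def2-SVP in the gas phase that comes to 17.6 kcal/mol.

One choice remains, the standard state. The standard state of a free energy for dissolved species fixes each species at a set concentration in place of a set pressure.

With harmonic modes, going from electronic energy to free energy (harmonic, 1 M) at B3LYP-D3(BJ)/def2-SVP in the gas phase raises the barrier, counted from the separated molecules, by 10.7 kcal/mol. That gives a barrier in free energy (harmonic, 1 M) above the separated molecules at ωB97M-V/def2-TZVP//B3LYP-D3(BJ)/def2-SVP in the gas phase that comes to 15.5 kcal/mol.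

With the low modes after Grimme, going from electronic energy to free energy (low modes after Grimme, 1 M) at B3LYP-D3(BJ)/def2-SVP in the gas phase raises the barrier, counted from the separated molecules, by 10.9 kcal/mol. That gives a barrier in free energy (low modes after Grimme, 1 M) above the separated molecules at ωB97M-V/def2-TZVP//B3LYP-D3(BJ)/def2-SVP in the gas phase that comes to 15.7 kcal/mol.

Where does the step lead once the ring has closed?

The step shows a -35.1 kcal/mol reaction energy in electronic energy between the minima at the two ends of the path at B3LYP-D3(BJ)/def2-SVP in the gas phase.

It also shows a -42.9 kcal/mol reaction energy in electronic energy between the minima at the two ends of the path at ωB97M-V/def2-TZVP//B3LYP-D3(BJ)/def2-SVP in the gas phase.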